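Before any calculation, the forecaster could see the structures, the bonds that change, the level, the medium and what was asked, and could see no number. The reaction as drawn runs `O=C(c1ccc[c:9](-[c:8]2[n:2][o:1][c:6](=O)[o:5]2)c1)C(F)(F)F>>O=C(c1ccc[c:9]([N:2]=[C:8]=[O:5])c1)C(F)(F)F.O=[C:6]=[O:1]`. As drawn, from left to right, this step is a loss of carbon dioxide from a dioxazolone to an isocyanate (the Lossen type).

In the reactant a five-membered ring holds C8, N2, O1, C6 and O5, with N2 bonded to C8 and O1, and O5 bonded to C6 and C8. C6 carries a carbonyl oxygen outside the ring. C8 is joined through C9 to a benzene ring, and a trifluoroacetyl group stands meta to C9 on that benzene ring. Three bonds must break, C9-C8, N2-O1 and C6-O5, and one must form, C9-N2. C6 leaves with O1 and its carbonyl oxygen as carbon dioxide, while N2, C8 and O5 stay with C9 as the isocyanate group.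

From these structures the forecaster reasoned that N2-O1 would be the weakest link of the ring because it joined two electronegative atoms. Its stretching should lead the motion. The forecaster reasoned that O1 would take up electron density as that bond lengthened and that C6 could then release O5. C6-O5 should trail, and the forecaster pictured it only moderately stretched at the saddle point while N2-O1 would already be stretched well toward dissociation. The aryl shift should come last, once the nitrogen had become electron-deficient.

The forecaster reasoned that a strongly exothermic reaction should keep the transition state from being late. Several bonds would have to be partly broken before the aryl shift could begin, and that should keep it from being early. The forecaster concluded that the transition state would be central.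

The forecaster argued that cleaving the nitrogen-oxygen bond in this ring would be intrinsically costly. The trifluoroacetyl group was thought to make C9 a poorer migrating group, and it would offer no help from the meta position. The forecaster expected a barrier a little above that of the unsubstituted aryl compound.

The calculation opens with the shape of the path. The path has a single stage, and its saddle point carries a single imaginary frequency of 382i cm-1.

In the ring, the optimised structures show an N2-O1 distance of 1.40 Å at the reactant end of the path and an N2-O1 distance of 1.91 Å at the transition state. The forecast of 1.95 Å for N2-O1 was 0.04 Å too long, which counts as a hit. The next ring bond in question has a C6-O5 distance of 1.39 Å at the reactant end of the path and a C6-O5 distance of 2.20 Å at the transition state. The forecast of 1.70 Å for C6-O5 was 0.50 Å too short. At the aryl carbon the computed geometries have a C9-C8 distance of 1.46 Å at the reactant end of the path and a C9-C8 distance of 1.53 Å at the transition state. The forming bond appears with a C9-N2 distance of 2.16 Å and a C9-N2 distance of 1.39 Å at the product end of the path.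

Lengths alone leave open how far each bond has come, and for that question by bond order is meant the Wiberg bond order in the IAO basis, by charge the IAO charge, at B3LYP-D3(BJ)/def2-SVP. The saddle point has N2-O1 with a bond order of 0.36 at the transition state and C6-O5 with a bond order of 0.16. At the aryl carbon stand C9-C8 with a bond order of 0.85 and C9-N2 with a bond order of 0.15. Two other ring bonds appear as C8-O5 with a bond order of 1.52 and O1-C6 with a bond order of 1.68. Among the atomic charges, the calculation has -0.30 e on O5 at the reactant end of the path and -0.47 e on O5 at the transition state. N2-O1 stands at 64% of its change in bond order, and C6-O5 stands at 83% of its change in bond order. The blind forecast that N2-O1 would lead and C6-O5 would trail does not hold at the transition state. C9-C8 stands at 20% of its change in bond order, and C9-N2 stands at 13% of its change in bond order. The four forming and breaking bonds have made 45% of their change in bond order on average. The blind forecast that the transition state would be central holds: this is a central transition state.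

The energies remain, and what follows is electronic energy at ωB97M-V/def2-TZVP on geometries from B3LYP-D3(BJ)/def2-SVP in the gas phase wherever nothing else is named, with each barrier counted from the minimum at the reactant end of the path. The step as a whole comes to a reaction energy of -42.1 kcal/mol in electronic energy between the minima at the two ends of the path at ωB97M-V/def2-TZVP//B3LYP-D3(BJ)/def2-SVP in the gas phase. For the climb to the saddle point, in the calculation, the barrier in electronic energy above the minimum at the reactant end of the path in the gas phase, always with the saddle point and the minima on both sides as optimised at B3LYP-D3(BJ)/def2-SVP, comes to 42.1 kcal/mol at B3LYP-D3(BJ)/def2-SVP, 41.3 kcal/mol at B3LYP-D3(BJ)/6-31G(d), 49.0 kcal/mol at ωB97X-D/def2-SVP, 45.5 kcal/mol at ωB97X-D/def2-TZVP and 44.6 kcal/mol at ωB97M-V/def2-TZVP. The blind forecast of 35.0 kcal/mol for the barrier in electronic energy above the minimum at the reactant end of the path at ωB97M-V/def2-TZVP//B3LYP-D3(BJ)/def2-SVP in the gas phase was 9.6 kcal/mol too low.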